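Start with what hangs on the reacting atoms in the drawing: `C/[N:4]=[C:8](\C)[CH-:9][N+:3]#[C:5]c1cccc(C(F)(F)F)c1>>C[n:4]1[c:8](C)[cH:9][n:3][c:5]1-c1cccc(C(F)(F)F)c1`. N4 carries a methyl group and is double-bonded to C8, which carries a second methyl group. C9 has one hydrogen and the formal minus charge, and it links C8 to N3, the atom with the formal plus charge. N3 is triple-bonded to C5, and C5 carries a phenyl ring with a trifluoromethyl group at the meta position. As drawn, from left to right, this step is a ring closure of a C-imidoyl nitrile ylide to an imidazole. The imidazole on the right is a five-membered ring. In the drawing, C5-N4 forms, C9-C8 gains double-bond character, and the N3-C5 triple bond and the N4-C8 double bond drop in order to become aromatic ring bonds.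

The saddle point and the minima on both sides were optimised at B3LYP-D3(BJ)/def2-SVP in the gas phase, and each further level here is a single point on those structures. How high is the barrier to this closure? How much energy does the step give off? And how far do these two numbers differ from level to level?

Barriers are counted from the reactant at its lowest located minimum; unless something else is named they are given in electronic energy, in the gas phase, at B3LYP-D3(BJ)/def2-SVP. For the climb to the saddle point, the calculation gives a barrier of 1.1 kcal/mol in electronic energy above the reactant at its lowest located minimum at B3LYP-D3(BJ)/def2-SVP in the gas phase. For the whole step, there is a reaction energy of -61.3 kcal/mol in electronic energy between the separate, relaxed molecules of the two sides at B3LYP-D3(BJ)/def2-SVP in the gas phase.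

Now the single points, level by level. The opening one puts the saddle point at a barrier of 0.9 kcal/mol in electronic energy above the reactant at its lowest located minimum at M06-2X/def2-TZVP//B3LYP-D3(BJ)/def2-SVP in the gas phase. The whole step stands at a reaction energy of -66.8 kcal/mol in electronic energy between the separate, relaxed molecules of the two sides at M06-2X/def2-TZVP//B3LYP-D3(BJ)/def2-SVP in the gas phase. As for the shift, in electronic energy in the gas phase, the change from B3LYP-D3(BJ)/def2-SVP to M06-2X/def2-TZVP//B3LYP-D3(BJ)/def2-SVP moves the barrier, counted from the reactant at its lowest located minimum, by 0.2 kcal/mol, which counts as about the same.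

The next single point has a barrier of 0.8 kcal/mol in electronic energy above the reactant at its lowest located minimum at PBE0-D3(BJ)/def2-TZVP//B3LYP-D3(BJ)/def2-SVP in the gas phase. Across the step, it has a reaction energy of -66.6 kcal/mol in electronic energy between the separate, relaxed molecules of the two sides at PBE0-D3(BJ)/def2-TZVP//B3LYP-D3(BJ)/def2-SVP in the gas phase. Here, in electronic energy in the gas phase, the change from B3LYP-D3(BJ)/def2-SVP to PBE0-D3(BJ)/def2-TZVP//B3LYP-D3(BJ)/def2-SVP moves the barrier, counted from the reactant at its lowest located minimum, by 0.3 kcal/mol, which counts as about the same.

A third level brings a barrier of 2.2 kcal/mol in electronic energy above the reactant at its lowest located minimum at ωB97M-V/def2-TZVP//B3LYP-D3(BJ)/def2-SVP in the gas phase. For the step as a whole, it brings a reaction energy of -68.0 kcal/mol in electronic energy between the separate, relaxed molecules of the two sides at ωB97M-V/def2-TZVP//B3LYP-D3(BJ)/def2-SVP in the gas phase. Set against the starting numbers, in electronic energy in the gas phase, the change from B3LYP-D3(BJ)/def2-SVP to ωB97M-V/def2-TZVP//B3LYP-D3(BJ)/def2-SVP raises the barrier, counted from the reactant at its lowest located minimum, by 1.1 kcal/mol.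

The remaining two levels use one functional with two different basis sets. The opening member of this pair gives a barrier of 2.1 kcal/mol in electronic energy above the reactant at its lowest located minimum at ωB97X-D/def2-TZVP//B3LYP-D3(BJ)/def2-SVP in the gas phase. Its figure for the whole step is a reaction energy of -66.8 kcal/mol in electronic energy between the separate, relaxed molecules of the two sides at ωB97X-D/def2-TZVP//B3LYP-D3(BJ)/def2-SVP in the gas phase. For this member, in electronic energy in the gas phase, the change from B3LYP-D3(BJ)/def2-SVP to ωB97X-D/def2-TZVP//B3LYP-D3(BJ)/def2-SVP moves the barrier, counted from the reactant at its lowest located minimum, by 1.0 kcal/mol, which counts as about the same.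

The other basis set yields a barrier of 2.4 kcal/mol in electronic energy above the reactant at its lowest located minimum at ωB97X-D/6-311+G(d,p)//B3LYP-D3(BJ)/def2-SVP in the gas phase. The whole step then stands at a reaction energy of -67.2 kcal/mol in electronic energy between the separate, relaxed molecules of the two sides at ωB97X-D/6-311+G(d,p)//B3LYP-D3(BJ)/def2-SVP in the gas phase. Finally, in electronic energy in the gas phase, the change from B3LYP-D3(BJ)/def2-SVP to ωB97X-D/6-311+G(d,p)//B3LYP-D3(BJ)/def2-SVP raises the barrier, counted from the reactant at its lowest located minimum, by 1.3 kcal/mol.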